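What changes in each of the two reactions below, and what does the calculation give when they are set side by side?

The first reaction is drawn as `C[C@@:11](O)(N[CH:3]=[O:1])[CH:6]=O>>C[C@@:11]1(O)N[C@@H:3]1[O:1][CH:6]=O`, and the second reaction is drawn as `Nc1cnc[n:2][cH:10]1>>Nc1cnc[nH+:2][c-:10]1`.

Take the first reaction. What goes in is the open chain `C[C@@:11](O)(N[CH:3]=[O:1])[CH:6]=O`, which holds no ring. Its centre is C11, a carbon with four groups on it: a methyl group, a hydroxyl group, a nitrogen and the aldehyde carbon C6. The nitrogen bears a hydrogen and a formyl group, whose carbon is C3 and whose carbonyl oxygen is O1. Two bonds form and one breaks. C11-C3 forms. C6-O1 forms. C11-C6 breaks. C3-O1 drops to a single bond. The reacting atoms make a ring of four atoms at the transition state, and these are C11, C3, O1 and C6. The product is `C[C@@:11]1(O)N[C@@H:3]1[O:1][CH:6]=O`, and its drawing holds a ring of three atoms: C11, the nitrogen and C3. C11 still bears the methyl and hydroxyl groups. C3 now bears a hydrogen and O1, and O1 in turn carries C6, which keeps its own oxygen and its own hydrogen. Put in words, the aldehyde carbon has moved from carbon to oxygen, and the formyl carbon on nitrogen has become a ring carbon. Every hydrogen sits on the methyl group, the hydroxyl oxygen, the nitrogen, C3 or C6, and each stays on its atom from start to end.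

The level is ωB97M-V/def2-TZVP on geometries from B3LYP-D3(BJ)/def2-SVP in the gas phase throughout; each barrier is counted from the minimum at the reactant end of the path. Temperature 298.15 K; zero-point and thermal terms from a frequency calculation at B3LYP-D3(BJ)/def2-SVP. The barrier of the first reaction, kind by kind, in kcal/mol: 85.6 (electronic energy), 83.8 (with zero-point energy), 83.5 (enthalpy), 84.5 (free energy, harmonic, 1 atm), 84.2 (free energy, low modes after Grimme, 1 M).

The second reaction starts from a ring of six atoms, `Nc1cnc[n:2][cH:10]1`, a pyrimidine with an amino group on one ring carbon. The ring holds four carbons and two nitrogens, and one carbon stands between the two nitrogens. One of these nitrogens is N2. Its neighbour on the other side is C10, which lies between N2 and the carbon that bears the amino group. C10 carries the hydrogen H10. One bond forms and one breaks. N2-H10 forms. C10-H10 breaks. The hydrogen H10 passes from C10 to N2, its direct neighbour in the ring. The product is `Nc1cnc[nH+:2][c-:10]1`, and its ring still holds all six atoms. N2 now carries the former H10 and a formal plus charge, while C10 carries a formal minus charge and no hydrogen at all. The other hydrogens sit on the amino nitrogen and on two further ring carbons, and they stay there from start to end. What stands at the end that was absent at the start is a hydrogen on a ring nitrogen and a pair of formal charges on neighbouring ring atoms.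

For the second reaction, in kcal/mol: 85.0 in electronic energy, 80.7 with zero-point energy, 81.0 as an enthalpy, 80.4 as a free energy (harmonic, 1 atm), 80.5 as a free energy (low modes after Grimme, 1 M).

Moving the standard state from 1 atm to 1 M leaves both free-energy barriers as they are: in each reaction one species goes in and one saddle point comes out. Apart from the standard state, the last step moves the first reaction's barrier by about -0.3 and the second's by about 0.0 kcal/mol: the low modes' treatment after Grimme.

The two drawings part in several ways. The first reaction begins with an open chain and ends with a ring of three atoms; the second reaction begins and ends with a ring of six atoms. The first reaction rebuilds its chain of heavy atoms, and the second reaction moves one hydrogen across a ring whose heavy atoms stay joined as they were. The product of the first reaction is drawn with no formal charges, and the product of the second reaction is drawn with two. The reactant of the first reaction holds three oxygens, and the reactant of the second reaction holds two ring nitrogens and an amino group. Both reactants bear a nitrogen with hydrogen on it.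

Side by side, one or more of the bonds that form or break in the second reaction end at a hydrogen atom, in the first reaction none does; both start from one molecule and end as one; the two are paired because their electronic barriers lie within 5.0 kcal/mol, their heavy atoms within three, they share no molecule and are not of one class. The two barriers, within 1.0 kcal/mol of each other in electronic energy, lie 3.7 kcal/mol apart in free energy (low modes after Grimme, 1 M), the first reaction's the higher. Zero-point energy changes the first reaction's barrier less the second's by +2.5, the step to enthalpy by -0.6, the step to free energy by +1.6 and the last step by -0.4 kcal/mol: +3.1 kcal/mol in all, from +0.6 kcal/mol in electronic energy to +3.7 kcal/mol in free energy (low modes after Grimme, 1 M); a plus raises the first reaction's barrier against the second's. The largest of the four parts is that of zero-point energy; that step leads in 74 of every 100 pairs of this kind (a hydrogen at the changing bonds in one reaction alone; both from one molecule to one) chosen as this one is, computed alike, in which one step leads at all; what zero-point energy gives, the step to enthalpy takes back in part. Zero-point energy shifts the second reaction's barrier by -4.3 and the first reaction's by -1.8 kcal/mol; the lower of the two steps is the second reaction's.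

In the second reaction as drawn, C10-H10 breaks, and it sits on the ring carbon between N2 and the carbon that bears the amino group. Counted off the drawings, the first reaction has seven bonds to hydrogen at its start and the second five. The first reaction has seven modes above 2,500 cm-1 in the reactant and seven at the saddle point; the second has five and four; in both the first count equals the number of bonds to hydrogen atoms; the second reaction has one such mode fewer at its saddle point and one bond to hydrogen that breaks, C10-H10; the first reaction has none fewer and none that breaks. The modes above 2,500 cm-1 move the first reaction's barrier by +0.4 and the second's by -4.4 kcal/mol: the second reaction's part is the lower; all other modes together move the first's by -2.2 and the second's by +0.1 kcal/mol. As in 79 of 100 pairs of this kind, the reaction with a hydrogen among the atoms whose bonds form or break has the lower zero-point step; this share is counted over all pairs of the kind, and asks only which zero-point step is the lower. In the second reaction one stretch of a bond to hydrogen, a mode above 2,500 cm-1, is there in the reactant and not at the saddle point: that of the bond that breaks; its zero-point energy comes off the barrier; all other modes together close again 2.3 kcal/mol of the gap of 4.8 kcal/mol that the modes above 2,500 cm-1 put between the two zero-point steps.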